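`[CH:1]#[N+:3][NH-:4].O=[N+]([O-])[C:9]1=[CH:6]CCCC1`

The five atoms C1, N3, N4, C6 and C9 make up the ring in which the bonds change. The reaction as drawn is `[CH:1]#[N+:3][NH-:4].O=[N+]([O-])[C:9]1=[CH:6]CCCC1>>O=[N+]([O-])[C@@:9]12CCCC[C@@H:6]1[NH:4][N:3]=[CH:1]2`. The step drawn here, read from left to right, is a 1,3-dipolar cycloaddition of a nitrile imine to an alkene. Partner A is `[CH:1]#[N+:3][NH-:4]`, which bears C1, N3 and N4, and partner B is `O=[N+]([O-])[C:9]1=[CH:6]CCCC1`, which bears C6 and C9.

In partner A, C1 bears a hydrogen and is joined to N3 by a triple bond; N3 carries a formal positive charge, and N4 carries a formal negative charge and a hydrogen. In partner B, C9 and C6 share the double bond of a six-membered ring, with the nitro group on C9 and a hydrogen on C6. Two bonds have to form: C1-C9 and N4-C6. C9-C6 drops to a single bond, and the triple bond C1-N3 becomes a double bond. The product is a five-membered ring fused to the six-membered ring, with the nitro group on a fusion carbon.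

How long are the new bonds at the saddle point, and how far has each come? The optimised structure has a single imaginary frequency of 425i cm-1 and shows lengths of 2.31 Å for C1-C9 and 2.27 Å for N4-C6 at the transition state. For comparison, the product has C1-C9 at 1.51 Å at the product end of the path and N4-C6 at 1.47 Å. Bond orders are Wiberg bond orders in the IAO basis and charges are IAO charges, at B3LYP-D3(BJ)/def2-SVP. The bond order of C1-C9 at the transition state, 0.25, and that of N4-C6, 0.29, are about the same. At the transition state, N4-C6 and C1-C9 are about equally far along. For the bonds already in place, the saddle point has a C1-N3 bond order of 2.16 at the transition state and a C9-C6 bond order of 1.53. Where does this structure lie between the two ends of the path? This is an early transition state, and the path runs in one stage.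

Which partner gives up electrons on the way there? Partner A has given up 0.09 e of charge at the transition state, and partner B has taken up 0.09 e of charge at the transition state.

How high is the barrier? The level is ωB97M-V/def2-TZVP//B3LYP-D3(BJ)/def2-SVP in the gas phase, the energies are given in free energy (harmonic, 1 atm) and a barrier is counted from the separated molecules, unless something else is named. The calculation gives a barrier that comes to 20.4 kcal/mol above the separated molecules, in free energy (harmonic, 1 atm) at ωB97M-V/def2-TZVP//B3LYP-D3(BJ)/def2-SVP in the gas phase. What does it cost to bend each partner into shape? The electronic distortion energy of partner A at B3LYP-D3(BJ)/def2-SVP in the gas phase, 13.2 kcal/mol, is larger than that of partner B, 6.9 kcal/mol. The 13.2 kcal/mol of electronic energy to distort partner A, the 6.9 kcal/mol of electronic energy to distort partner B and the electronic interaction energy of -17.0 kcal/mol between them add up to the barrier of 3.1 kcal/mol in electronic energy above the separated molecules at B3LYP-D3(BJ)/def2-SVP in the gas phase.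

Where does the step end? Its two sides are separated by a reaction energy of -47.2 kcal/mol between the separate, relaxed molecules of the two sides, in free energy (harmonic, 1 atm) at ωB97M-V/def2-TZVP//B3LYP-D3(BJ)/def2-SVP in the gas phase.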